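At the reactant end of the path every bond of the bicyclic adduct is still in place, and the reaction as drawn runs `CO[C@@:6]12[CH:4]=[CH:7][C@@H:8]([C:3](=O)[O:11]1)[CH:5]=[C:1]2C(C)=O>>CO[c:6]1[cH:4][cH:7][cH:8][cH:5][c:1]1C(C)=O.O=[C:3]=[O:11]`. As drawn, from left to right, this step is a retro-Diels-Alder loss of carbon dioxide from the bicyclic adduct of a 2-pyrone and an alkyne.

The reactant, `CO[C@:6]12[CH:4]=[CH:7][C@H:8]([CH:5]=[C:1]1C(C)=O)[C:3](=O)[O:11]2`, is one neutral molecule built on two bridgehead carbons, C6 and C8. Three bridges of two atoms each join them. One bridge runs through C4 and C7, which share a double bond. A second runs through C1 and C5, which also share a double bond. The third is the lactone link of C3 and O11, in which C3 carries a carbonyl oxygen. The six carbons C6, C4, C7, C8, C5 and C1 make up a carbocycle, and the lactone link spans it from C8 to C6.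

The two bridgeheads carry different groups. C6 bears a methoxy group as well as O11, so two oxygen atoms sit on this carbon, and it has no hydrogen. C8 bears one hydrogen, and its remaining bonds go to C7, C5 and C3. Of the four carbons in the two alkene bridges, C4, C7 and C5 each bear one hydrogen. C1, the direct neighbour of C6, bears an acetyl group, so the methoxy and acetyl groups stand on adjacent carbons.

Two bonds break as drawn, and no bond forms. C8-C3 breaks between a bridgehead and the carbonyl carbon, and C6-O11 breaks between the other bridgehead and the lactone oxygen. C3 and O11 depart with the carbonyl oxygen as carbon dioxide, `O=[C:3]=[O:11]`, and O11-C3 rises to a double bond. The carbocycle remains as the benzene ring of `COc1ccccc1C(C)=O`, labelled `CO[c:6]1[cH:4][cH:7][cH:8][cH:5][c:1]1C(C)=O`. In that ring, C8-C7, C8-C5, C4-C6 and C6-C1 gain double-bond character. The methoxy group remains on C6 and the acetyl group on C1, and C8 retains its hydrogen. The product is therefore a benzene ring with methoxy and acetyl groups on neighbouring carbons and four ring hydrogens, on C4, C7, C8 and C5.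

At B3LYP-D3(BJ)/def2-SVP in the gas phase: electronic energies, counted from the minimum at the reactant end of the path; a bond's progress is the share made of its change in Wiberg bond order between the path's two ends. The barrier comes to 6.6 kcal/mol, the reaction energy to -53.0 kcal/mol. At the saddle point C8-C3 measures 1.67 Å (bond order 0.73) and C6-O11 measures 1.90 Å (bond order 0.44). At the saddle point the two breaking bonds have come 33% of their way on the mean; its class, 372 steps computed alike, has a median of 39%, with eight of ten from 36% to 41%: this step lies under the lower end of that span. Cut in two at their median reaction energy, -53.4 kcal/mol, these steps stand so: the more downhill half has its saddle points at a median of 39%, the other half at 39%: within a point of each other: in this class the two halves do not part; this step is of the less downhill half. Three classes, computed alike and ordered by their median reaction energies, each with that median and, behind it, the median of how far the bonds have come at its saddle points: this step's own class, 372 steps: -53.4 kcal/mol, 39%; 507 steps of the kind a 1,3-dipolar cycloaddition of an azide to an alkene: -20.3 kcal/mol, 35%; 495 steps of the kind a cheletropic loss of sulfur dioxide from a 3-sulfolene to a diene: +1.0 kcal/mol, 54%. In 0 of every 100 steps of this step's class the bond that stands in C8-C3's place is further along at the saddle point than the one in C6-O11's, in 83 the other way round; in 17 the two are level or no call can be made; in this step C6-O11 is the further along. On a next step of this step's class allow for 3 points to either side of the class's median: eight of ten or more of its steps lie within that. At the more reliable ωB97M-V/def2-TZVP the median reaction energy for the cheletropic loss of sulfur dioxide from a 3-sulfolene to a diene would be about +14 kcal/mol in place of +1.0 kcal/mol.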